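What barrier does the step `C[N:7]([C:4](=O)O)[CH2:3]N>>C/[N:7]=[CH:3]/N.O=[CH:4]O` have in two kinds of calculation on one set of geometries, where does that step stand among its class, and what is to be allowed for on a next step of that class? The drawing of the reactant gives the groups at once. N7 is a tertiary nitrogen that carries a methyl group, the carboxyl carbon C4 and the methylene carbon C3. C4 bears a carbonyl oxygen and a hydroxyl group, so the reactant is a carbamic acid with two substituents on its nitrogen. C3 bears an amino group and two hydrogens, of which H3 is the one that moves. A class means here the same pattern of bonds that form, break or change their order, between the same elements; its members are steps of two public data sets, computed anew.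

C3 and C4 are both bonded to N7 and are not bonded to each other as drawn, so H3 passes between two atoms that flank N7. The C3-H3 bond breaks and the C4-H3 bond forms. The N7-C4 bond breaks, and the C3-N7 bond rises to a double bond. At the saddle point the reacting atoms C3, N7, C4 and H3 form a ring of four atoms. The one reactant gives two products. In `C/[N:7]=[CH:3]/N` the new double bond joins C3, which keeps its amino group and one hydrogen, to N7, which keeps its methyl group. In `O=[CH:4]O`, formic acid, C4 now bears the former H3 beside its carbonyl oxygen and hydroxyl group. None of the three molecules holds a ring as drawn, and none carries a formal charge.

Geometries from B3LYP-D3(BJ)/def2-SVP; on them electronic energies in the gas phase, barriers from the minimum at the reactant end of the path. At B3LYP/def2-SVP this step's barrier is 80.3 kcal/mol, at B3LYP-D3(BJ)/def2-SVP 79.9 kcal/mol: a move by -0.4 kcal/mol. The class's own record, 86 steps computed alike: a median move of -0.3 kcal/mol, eight of ten from -0.7 kcal/mol to +0.2 kcal/mol: this step lies inside that span. The class's median move, -0.3 kcal/mol, is small: what counts on a next step of this class computed alike is the allowance: the barrier at B3LYP/def2-SVP with the median added came within 0.5 kcal/mol of the barrier at B3LYP-D3(BJ)/def2-SVP in eight of ten or more of these steps. On this step itself 80.3 kcal/mol with the median added gives 80.0 kcal/mol, 0.1 kcal/mol from the 79.9 kcal/mol at B3LYP-D3(BJ)/def2-SVP: within that allowance; taken as it is, the barrier at B3LYP/def2-SVP misses that at B3LYP-D3(BJ)/def2-SVP by 0.4 kcal/mol; this step is itself among the 86 steps counted.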